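To the forecaster, `CO[C:3](=O)[C@:9]1(C)[CH:6]=[CH:5][CH:7]=[C:4]1C(F)F>>CO[C:3](=O)[C@H:6]1[C:9](C)=[C:4](C(F)F)[CH:7]=[CH:5]1` was an ester group on the move around a ring. As drawn, from left to right, this step is a [1,5]-sigmatropic shift of an acyl group around a cyclopentadiene ring.

What can be read off the drawing before anything is computed? C3, the carbonyl carbon of the ester group, is bonded to C9, a ring carbon that also bears a methyl group. The ring as drawn has five carbon atoms. C9 has C6 and C4 as its neighbours in the ring, and C4 bears the difluoromethyl group. C3-C6 forms and C3-C9 breaks. C6-C5 and C7-C4 drop to single bonds, while C9-C4 and C5-C7 rise to double bonds. Three things then have to be known: how high the barrier stands, what C3-C6 and C3-C9 measure at the transition state, and where that transition state lies between reactant and product.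

How high should the barrier be? The forecaster reasoned that the carbonyl carbon could take up electron density from the ring as the old bond loosened. It argued that this carbon could overlap with both ring ends at once. That bridging arrangement was thought to lower the barrier below what a simple alkyl group would need. It inferred a figure for the barrier from this arrangement.

What should the top of the climb look like? The ester carbon should sit roughly midway between C9 and C6, with two partial bonds of similar length. The forecaster expected C3-C6 to be slightly longer than C3-C9. The forecaster judged the transition state to be central.

Each of these claims needs its number, and an energy needs a convention. Here it is: unless something else is named, an energy here is an electronic energy at B3LYP-D3(BJ)/def2-TZVP on geometries from B3LYP-D3(BJ)/def2-SVP in the gas phase, and a barrier is counted from the minimum at the reactant end of the path. How high, then, is the climb? The calculation gives a barrier in electronic energy above the minimum at the reactant end of the path at B3LYP-D3(BJ)/def2-TZVP//B3LYP-D3(BJ)/def2-SVP in the gas phase that comes to 27.3 kcal/mol. The blind forecast of 27.0 kcal/mol for the barrier in electronic energy above the minimum at the reactant end of the path at B3LYP-D3(BJ)/def2-TZVP//B3LYP-D3(BJ)/def2-SVP in the gas phase was 0.3 kcal/mol too low, which counts as a hit.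

How do the two sides of the step compare with each other? The step comes with a reaction energy in electronic energy between the minima at the two ends of the path at B3LYP-D3(BJ)/def2-TZVP//B3LYP-D3(BJ)/def2-SVP in the gas phase that comes to -2.4 kcal/mol.

Now the geometry, and the bond that goes is the place to begin. The optimised structures have C3-C9 at 1.54 Å at the reactant end of the path and C3-C9 at 1.92 Å at the transition state. The forecast of 2.10 Å for C3-C9 was 0.18 Å too long.

What of the bond that comes? Here the optimised structures have C3-C6 at 1.52 Å at the product end of the path and C3-C6 at 1.90 Å at the transition state. The forecast of 2.20 Å for C3-C6 was 0.30 Å too long. C3-C6 at the transition state, 1.90 Å, and C3-C9, 1.92 Å, are about the same.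

Lengths alone leave open how far the bonding has moved, and the path itself has to be asked about too. Does it pass through any resting point on the way? Along the path the bonds change in one stage.

A second convention comes in here: bond orders are Wiberg bond orders in the IAO basis and charges are IAO charges, at B3LYP-D3(BJ)/def2-SVP. What do the two bonds at the ester carbon show at the top of the climb? The calculation finds C3-C9 with a bond order of 0.41 at the transition state and C3-C6 with a bond order of 0.43.

The ring bonds have to answer the same question. One pair shows C9-C4 with a bond order of 1.29 and C5-C7 with a bond order of 1.44. The other pair shows C6-C5 with a bond order of 1.35 and C7-C4 with a bond order of 1.41.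

How far along the path does that place the saddle point? C3-C9 has made 56% of its change in bond order, and C3-C6 has made 45% of its change in bond order. The two forming and breaking bonds have made 51% of their change in bond order on average. The blind forecast that the transition state would be central holds: the transition state is central.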